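The forecaster could see the structures, which bonds change, the level, the medium and what was being asked. It could see no number from the calculation: no energy, no distance, no charge. So this note starts where it started, with the drawing.

The step as drawn: `c1c[n:4][c:9]([N:3]=[N+:2]=[N-:5])cc1C1CC1>>c1c[n:4]2[n:5][n:2][n:3][c:9]2cc1C1CC1`.

As drawn, from left to right, this step is an azide-tetrazole ring closure.

Reading the reactant atom by atom: N4 is the ring nitrogen and C9 is the ring carbon bonded to it. C9 carries the azide group through N3. N2 is the middle atom of that chain, with a formal plus charge, and N5 is the end atom, with a formal minus charge. The cyclopropyl group sits on the ring carbon across from N4 and takes no part in the bond changes. The product as drawn has a five-membered ring fused to the six-membered ring. N4-N5 is the one new bond. C9-N3 and N2-N5 stay in place and change only in order, and the drawing alone cannot say by how much.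

Now the forecast, from those structures alone. The forecaster reasoned that only one bond had to be made, while the chain had to go from straight to bent. It argued that the lone pair of N4 was aimed at the spot where N5 had to arrive. The forecaster thought the main expense would be bending the azide group at N2 and pulling N5 round toward N4, against the repulsion between lone pairs. It expected the payoff of the new ring to arrive only late in the climb. It inferred a barrier set chiefly by that bending. The forecaster reasoned that ring closure should release energy overall, and that a downhill step should reach its transition state on the reactant side. It pictured N4 and N5 at the transition state as partly bonded, with clear overlap but still stretched past a finished single bond. The forecaster concluded that the transition state would be early.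

On to the calculation, and the shape of the path. The search for the saddle point ends on a structure with a single imaginary frequency of 272i cm-1, and the path has a single stage.

Along the new bond, the optimised structures have N4-N5 measuring 1.36 Å at the product end of the path and N4-N5 measuring 1.98 Å at the transition state. The forecast of 1.95 Å for N4-N5 was 0.03 Å too short, which counts as a hit.

Bonds next, with a note to self on the numbers: bond orders are Wiberg bond orders in the IAO basis and charges are IAO charges, at B3LYP-D3(BJ)/def2-SVP. The saddle point carries N4-N5 with a bond order of 0.45 at the transition state, alongside C9-N3 with a bond order of 1.17 and N2-N5 with a bond order of 2.09. N4-N5 has covered 37% of the way to its product bond order. On where the saddle point sits along the path, the blind forecast that the transition state would be early holds: the transition state is early.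

Charges on the two atoms being joined, each taken at both points: the ring nitrogen has N4 with a charge of -0.32 e at the reactant end of the path, then N4 with a charge of -0.19 e at the transition state. The end atom of the chain has N5 with a charge of -0.14 e at the reactant end of the path, then N5 with a charge of -0.08 e at the transition state.

That leaves the energies, and the convention needs fixing here: energies are given in electronic energy at ωB97M-V/def2-TZVP//B3LYP-D3(BJ)/def2-SVP in the gas phase, unless something else is named, and a barrier is counted from the minimum at the reactant end of the path. Across the whole step, the calculation has a reaction energy in electronic energy between the minima at the two ends of the path at ωB97M-V/def2-TZVP//B3LYP-D3(BJ)/def2-SVP in the gas phase that comes to -4.0 kcal/mol.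

Solvent models next. Going from the gas phase to a conductor-like polarizable continuum model of acetonitrile at B3LYP-D3(BJ)/def2-SVP, in electronic energy, lowers the barrier, counted from the reactant at its lowest located minimum, by 1.5 kcal/mol. Then going from the gas phase to the SMD (solvation model based on density) continuum model of acetonitrile at B3LYP-D3(BJ)/def2-SVP, in electronic energy, lowers the barrier, counted from the reactant at its lowest located minimum, by 2.2 kcal/mol. For the other solvent, going from the gas phase to a conductor-like polarizable continuum model of toluene at B3LYP-D3(BJ)/def2-SVP, in electronic energy, moves the barrier, counted from the reactant at its lowest located minimum, by 0.7 kcal/mol, which counts as about the same. And going from the gas phase to the SMD (solvation model based on density) continuum model of toluene at B3LYP-D3(BJ)/def2-SVP, in electronic energy, lowers the barrier, counted from the reactant at its lowest located minimum, by 1.4 kcal/mol.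

Last comes the spread over functionals and basis sets. Keeping the structures of the saddle point and of the minima on both sides as B3LYP-D3(BJ)/def2-SVP gave them, the barrier in electronic energy above the minimum at the reactant end of the path in the gas phase is 20.5 kcal/mol at B3LYP-D3(BJ)/def2-SVP, 18.4 kcal/mol at B3LYP/6-31G(d), 22.4 kcal/mol at M06-2X/6-311+G(d,p), 23.5 kcal/mol at M06-2X/def2-TZVP and 20.0 kcal/mol at ωB97M-V/def2-TZVP. The blind forecast of 21.0 kcal/mol for the barrier in electronic energy above the minimum at the reactant end of the path at ωB97M-V/def2-TZVP//B3LYP-D3(BJ)/def2-SVP in the gas phase was 1.0 kcal/mol too high, which counts as a hit.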